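What could the forecaster see? I begin there. It had the two reactants, `CON` and `[H]/N=N/C`. It had the product, `CN(C)N[NH2+][O-]`. It had the bonds that change, the level and the medium. It had no energy, no length and no bond order from any calculation.

I read the same drawings for myself. With labels the step is `[O:5]([NH2:7])[CH3:2].[H]/[N:9]=[N:8]/C>>C[N:8]([NH:9][NH2+:7][O-:5])[CH3:2]`. In the reactant, C2 is a methyl carbon bonded to O5. O5 is bonded to N7, which bears two hydrogens. In the other reactant, N8 and N9 share a double bond. N8 bears a methyl group and N9 bears one hydrogen. Now the product. N7-N9 forms. C2-N8 forms. C2-O5 breaks. N8-N9 drops to a single bond. O5 stays on N7, so the atoms N7, O5, C2, N8 and N9 make a ring of five atoms at the saddle point. In the product N7 is drawn with a positive formal charge and O5 with a negative one. I commit to that reading.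

Next, the forecast. The forecaster reasoned that a methyl group handed from oxygen to nitrogen inside a small ring could not reach a linear arrangement at carbon. It reasoned that the carbon-oxygen bond would therefore have to stretch while the carbon-nitrogen bond was still long. The forecaster judged the amine nitrogen a weak nucleophile, and it thought the diazene nitrogen a poor electrophile. The forecaster argued that a product with separated charges should be poorly stabilised in the gas phase, so the reaction should cost energy. It concluded that the transition state should be late, with the new bonds largely made. The forecaster pictured a short forming N7-N9 contact, and it thought that C2-N8 would be the more open of the two. All of this led it to expect a high barrier.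

Now the calculation. Geometry comes before anything else. The saddle point shows lengths of 2.27 Å for N7-N9 and 2.22 Å for C2-N8 and 2.15 Å for C2-O5 at the transition state.

I want bond orders beside the lengths. A word on what they are: the charges are IAO charges and the bond orders are of Wiberg's kind, in the IAO basis, at B3LYP-D3(BJ)/def2-SVP on the data set's geometries. At the saddle point the calculation gives an N7-N9 bond order of 0.19 at the transition state, a C2-N8 bond order of 0.35 and a C2-O5 bond order of 0.44. The diazene bond is next, and the calculation gives an N8-N9 bond order of 1.69.

How far has each bond come? On the breaking bond: C2-O5 stands at 56% of its change in bond order. On the two forming bonds: N7-N9 stands at 29% of its change in bond order, and C2-N8 stands at 35% of its change in bond order. I set the breaking bond against each new one. At the transition state, C2-O5 is further along than N7-N9. At the transition state, C2-N8 is less advanced than C2-O5. Over the whole set: on average the three forming and breaking bonds stand at 40% of their change in bond order at the transition state. The calculation also gives a synchronicity of 0.80 at the transition state.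

Where does the charge sit in the ring? The calculation gives O5 with a charge of -0.41 e at the transition state and N7 with a charge of -0.16 e. For the methyl carbon it gives C2 with a charge of -0.31 e.

Now I need energies. The convention comes before them: barriers are counted from the separate reactants, each as the data set optimised it on its own; unless something else is named they are given in electronic energy, in the gas phase, at B3LYP-D3/TZVP. The energies are the RGD1 data set's own, at B3LYP-D3/TZVP; the set assigned the saddle point to this reaction with a trained classifier and reports no path followed from it at a DFT level; bond orders and charges are ours, at B3LYP-D3(BJ)/def2-SVP on the data set's geometries. For the forward step the calculation gives a barrier in electronic energy at B3LYP-D3/TZVP in the gas phase (above the separate reactants, each as the data set optimised it on its own) that comes to 52.3 kcal/mol. Between the two sides it gives a 4.6 kcal/mol reaction energy in electronic energy at B3LYP-D3/TZVP in the gas phase (between the molecules of the two sides, each as the data set optimised it on its own). For the way back it gives a reverse barrier in electronic energy at B3LYP-D3/TZVP in the gas phase (above the product as the data set optimised it on its own) that comes to 47.7 kcal/mol.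

Now the verdicts, item by item. On the position of the saddle point: the blind forecast that the transition state would be late does not hold: the transition state is central. On the nitrogen-nitrogen contact: the blind forecast of 1.75 Å for N7-N9 at the transition state was 0.52 Å too short. On the carbon-nitrogen contact: the forecast of 2.05 Å for C2-N8 was 0.17 Å too short. On the barrier: the blind forecast of 50.0 kcal/mol for the barrier in electronic energy at B3LYP-D3/TZVP in the gas phase (above the separate reactants, each as the data set optimised it on its own) was 2.3 kcal/mol too low.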